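Look at what is drawn before anything else. Here is the acetyl member: `C/[N+:8]([CH2-:1])=[CH:9]/[C:5](C)=O.COC[CH:4]=[CH2:2]>>COC[C@@H:4]1[C@H:9]([C:5](C)=O)[N:8](C)[CH2:1][CH2:2]1`. Take the molecule `[CH2-:1]/[N+:8](C)=[CH:9]\[C:5](C)=O`: C1 is a negative methylene end on the positive nitrogen N8, N8 carries a methyl group and a double bond to C9, and C9 carries the acetyl group through C5. Its partner, `[CH2:2]=[CH:4]COC`, is a terminal alkene with C2 at the open end and C4 bearing the methoxymethyl group. Two bonds form, C9-C4 and C1-C2. The product `COC[C@H:4]1[CH2:2][CH2:1][N:8](C)[C@H:9]1[C:5](C)=O` is a five-membered ring with one nitrogen in it. Now the other member, `[CH2-:1]/[N+:8](C)=[CH:9]\C`: the same skeleton with a methyl group on C9, meeting the same alkene. Where does the change sit? Directly on C9, an atom that takes on one of the new bonds.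

What would you expect from the structures alone? The forecaster reasoned that the allyl ether was an essentially unactivated partner and that the reactivity of the dipole itself would drive the addition. A methyl group on C9 should leave an ordinary, poorly stabilized dipole, and its barrier should be low. An acetyl group on C9 should delocalize the carbanion character into the carbonyl and stabilize the starting dipole. The forecaster reasoned that this stabilization would have to be paid for as the two bonds formed. The forecaster concluded that the methyl member would have the lower barrier, and it guessed a size for the gap.

Here the level is ωB97M-V/def2-TZVP//B3LYP-D3(BJ)/def2-SVP in the gas phase, energies are told in electronic energy and a barrier is measured from the separated molecules, save where something else is named. The members are compared by their exo transition states, and the endo ones are left out. On the order of the two members, the blind forecast that the methyl member would have the lower barrier holds: the barrier in electronic energy above the separated molecules at ωB97M-V/def2-TZVP//B3LYP-D3(BJ)/def2-SVP in the gas phase for the methyl member, 1.0 kcal/mol, is lower than that for the acetyl member, 3.3 kcal/mol. The blind forecast of 3.0 kcal/mol for the gap by which the methyl member would lie below the other, both barriers taken in electronic energy above the separated molecules at ωB97M-V/def2-TZVP//B3LYP-D3(BJ)/def2-SVP in the gas phase, came out 0.7 kcal/mol too large, which counts as a hit. Stated from one member to the other, the barrier in electronic energy above the separated molecules at ωB97M-V/def2-TZVP//B3LYP-D3(BJ)/def2-SVP in the gas phase of the acetyl member lies 2.3 kcal/mol above that of the methyl member. The calculation also carries a second pair of barriers, and the barrier in electronic energy above the separated molecules at B3LYP-D3(BJ)/def2-SVP in the gas phase for the methyl member, -2.2 kcal/mol, and that for the acetyl member, -2.0 kcal/mol, are about the same.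

Now to the saddle points. What do you see there? The bond orders are of Wiberg's kind, in the IAO basis, at B3LYP-D3(BJ)/def2-SVP. Begin with C9-C4, the new bond on the atom that carries the group. C9-C4 at the transition state of the methyl member, 2.48 Å, is shorter than that bond at the transition state of the acetyl member, 2.66 Å. How far has it come? The share of its change in bond order that C9-C4 has made at the transition state of the methyl member, 23%, and that at the transition state of the acetyl member, 23%, are about the same. Next comes C1-C2, the new bond at the methylene end. C1-C2 at the transition state of the methyl member, 2.46 Å, is longer than that bond at the transition state of the acetyl member, 2.16 Å, and the share of its change in bond order that C1-C2 has made at the transition state of the methyl member, 25%, is smaller than that at the transition state of the acetyl member, 39%.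

Read each member on its own now. C9-C4 at the transition state of the methyl member, 2.48 Å, and C1-C2, 2.46 Å, are about the same, and at the transition state of the methyl member, C1-C2 and C9-C4 are about equally far along. C9-C4 at the transition state of the acetyl member, 2.66 Å, is longer than C1-C2, 2.16 Å. Where on the path do the two saddle points stand? The transition state is early in both members. And where does the step end? In the calculation, the reaction energy in electronic energy between the separate, relaxed molecules of the two sides at ωB97M-V/def2-TZVP//B3LYP-D3(BJ)/def2-SVP in the gas phase for the acetyl member, -57.7 kcal/mol, is higher than that for the methyl member, -70.7 kcal/mol.

And the C1-C2 distance at the transition state: does it go along with the barrier in this pair?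

In this pair the lower barrier in electronic energy above the separated molecules at ωB97M-V/def2-TZVP//B3LYP-D3(BJ)/def2-SVP in the gas phase goes with the longer C1-C2 distance at the transition state.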